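`Cc1ccc([C:2]([C@@]2(CCC(C)(C)C)CCNC2)=[O:5])cc1Cl.[RuH2:4]<-1<-2(<-[C-]#[O+])<-[NH:1](CC[P]2(C)C)CC[P]1(C)C`

The organic partner is a ketone, with carbonyl carbon C2 and oxygen O5, and it is bound to the ruthenium complex through no drawn bond. C2 carries a benzene ring with chlorine and methyl groups, and also a quaternary carbon of a saturated nitrogen ring; that carbon bears a chain ending in a tertiary butyl group. The step reads:

`Cc1ccc([C:2]([C@@]2(CCC(C)(C)C)CCNC2)=[O:5])cc1Cl.[RuH2:4]<-1<-2(<-[C-]#[O+])<-[NH:1](CC[P]2(C)C)CC[P]1(C)C>>Cc1ccc([C@@H:2]([C@@]2(CCC(C)(C)C)CCNC2)[O-:5])cc1Cl.[RuH+:4]<-1<-2(<-[C-]#[O+])<-[P](C)(C)CC[NH:1]1CC[P]2(C)C`

At the start the two drawn molecules lie together as one complex. The step is a hydride transfer from ruthenium to a carbonyl carbon, which gives an ion pair. In the drawing C2-H4 forms while Ru4-H4 breaks. The energies and coordinates rest on OrbMol v2 (a neural network potential). At the start Ru4 holds carbon monoxide and an amine pincer with two dimethylphosphino arms. Two hydrides sit on Ru4, H4 among them, and N1 of the pincer carries H1.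

The forecaster had the drawing, the kind of step, the method and a note on the starting form, but no number. The forecaster reasoned that the two hydrides, opposite each other on the metal, each weakened the bond to the other, which left H4 unusually hydridic and ready to leave. It judged that the carbon monoxide trimmed this donor power a little, while the small, electron-rich dimethylphosphino arms restored it, and it expected H1 to hydrogen-bond to O5, holding the ketone in place and easing the negative charge that built on oxygen as C2 accepted H4. It rated the ketone as only moderately electrophilic, with the ring chlorine helping a little, and it reasoned that the quaternary ring carbon beside C2 crowded the approach while the neopentyl-like chain added bulk. Counting from a pre-associated minimum, it expected a modest barrier, in which the crowding offset some of the hydride's strength. Given the strong donor, it placed the transition state early to roughly central, with H4 still far from C2 and only modestly stretched away from Ru4. It noted that charge separation in the gas phase was costly, but it reasoned that the alkoxide remained held by the hydrogen bond to H1 and by attraction to the cationic metal fragment, whose open site the remaining hydride stabilised. With a strong carbon-hydrogen bond forming as well, it judged that these gains nearly cancelled the cost and left the step slightly uphill.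

The geometry comes first, beginning with the moving hydrogen. At the transition state C2-H4 stands at 1.62 Å, and the guess for C2-H4 in the transition structure, 1.65 Å, turned out 0.03 Å too long. At the transition state Ru4-H4 stands at 1.78 Å, and for Ru4-H4 at the saddle the forecast came to 1.84 Å, 0.06 Å too long. The remaining distances concern the amine and the carbonyl group. O5···H1 is 1.86 Å in the transition state, and at the transition state N1-H1 reads 1.03 Å. At the transition state O5-C2 is 1.25 Å, while at the saddle point Ru4-N1 reads 2.18 Å. The angle Ru4-H4-C2 is 150° at the transition state, and the angle N1-H1-O5 is 156° at the saddle. Bond lengths at the start and the end are left out, as too few were checked. The product form comes next. It is not drawn, but at the end H4 is still held by Ru4 as well. At the end H1 is still on N1 and holds O5, and the two ions lie together as a pair.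

The energies follow. OrbMol v2 imitates ωB97M-V/def2-TZVPD; a small network taught at this level on similar steps corrected the electronic energies. Zero-point energy is not part of the electronic energies, and a hydrogen moves in this step. Numbers mean gas-phase electronic energy, counted from the starting minimum. The hydride transfer requires a climb of 10.3 kcal/mol to the saddle point. The start is one located arrangement of the partners, in one conformer, which need not be the lowest. The guess for the barrier, 9.0 kcal/mol, was 1.3 kcal/mol too low. Counted from the start, the final form is 2.8 kcal/mol higher, and the step has a return barrier of 7.5 kcal/mol. The forecast of 2.0 kcal/mol for the end minus the start ended up 0.8 kcal/mol too low.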